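Let us start with what the forecaster can see, and what it cannot. It sees the two drawn structures, `C=CCOc1ccccc1C(F)(F)F` on the left and `C=CC[C@@H]1C=CC=C(C(F)(F)F)C1=O` on the right, the list of bonds that change, and the note that the path in question is the boat. It sees no energy, no distance and no bond order from the calculation.

We put the labels on the board: `FC(F)(F)c1c[cH:6][cH:8][cH:9][c:7]1[O:5][CH2:2][CH:4]=[CH2:10]>>FC(F)(F)C1=C[CH:6]=[CH:8][C@@H:9]([CH2:10][CH:4]=[CH2:2])[C:7]1=[O:5]`. The ether oxygen O5 hangs on the ring carbon C7 and carries the allyl chain, which runs from C2 through C4 to C10. The trifluoromethyl group sits on one ring carbon next to C7, and C9, which carries a hydrogen, is the neighbour of C7 on the other side. O5-C2 breaks and C9-C10 forms. In the drawing C7-O5 rises to a double bond, C2-C4 rises to a double bond, and C4-C10 drops to a single bond. Six of the labelled atoms, O5, C2, C4, C10, C9 and C7, make up the ring at the transition state, and the change at C8-C6 lies outside it.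

Now the reasoning from the structures alone. The forecaster reasoned that the allyl group shifts in a single pericyclic event and that the benzene ring gives up its delocalised stabilisation to become a cyclohexadienone. It expected the boat arrangement to cost more than a chair would. The forecaster thought that the trifluoromethyl group acts only inductively from its distant position, and that this should push the barrier up somewhat relative to an unsubstituted ring. The forecaster argued that bond breaking should run a bit ahead of bond making, since the ring sacrifices its stabilisation. The carbon-oxygen bond was therefore expected to be stretched and the new carbon-carbon bond to be still long at the saddle point. The forecaster judged that the forming carbonyl would partly pay for what the ring gives up, so that the transition state should lie in the middle of the path.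

We turn to the geometry of the optimised saddle point, and we begin with the new bond. The calculation finds a C9-C10 distance of 2.27 Å at the transition state, on the way to a C9-C10 distance of 1.57 Å at the product end of the path. On this distance, the blind forecast of 2.25 Å for C9-C10 at the transition state came out 0.02 Å too short, which counts as a hit. The next bond to ask about is the one that opens. It starts from an O5-C2 distance of 1.42 Å at the reactant end of the path, and the saddle point has an O5-C2 distance of 2.26 Å at the transition state. The forecast of 1.95 Å for O5-C2 came out 0.31 Å too short.

How far has each bond come by a measure other than length? A word on terms before we go on: by bond order is meant the Wiberg bond order in the IAO basis, by charge the IAO charge, at B3LYP-D3(BJ)/def2-SVP. In these terms we have C9-C10 with a bond order of 0.35 at the transition state and O5-C2 with a bond order of 0.21. Expressed as progress, C9-C10 stands at 37% of its change in bond order, whereas O5-C2 stands at 77% of its change in bond order. Across the pair, on average the two forming and breaking bonds stand at 57% of their change in bond order. For the place of the saddle point on the path, the blind forecast that the transition state would be central holds: the transition state is central.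

That leaves the height of the climb. We fix the convention for it: energies are given in electronic energy at ωB97M-V/def2-TZVP//B3LYP-D3(BJ)/def2-SVP in the gas phase, unless something else is named, and a barrier is counted from the minimum at the reactant end of the path. The product end of the path comes with an 11.3 kcal/mol reaction energy in electronic energy between the minima at the two ends of the path at ωB97M-V/def2-TZVP//B3LYP-D3(BJ)/def2-SVP in the gas phase. For the boat saddle point itself we write down a 43.1 kcal/mol barrier in electronic energy above the minimum at the reactant end of the path at ωB97M-V/def2-TZVP//B3LYP-D3(BJ)/def2-SVP in the gas phase. Against that figure, the blind forecast of 38.0 kcal/mol for the barrier in electronic energy above the minimum at the reactant end of the path at ωB97M-V/def2-TZVP//B3LYP-D3(BJ)/def2-SVP in the gas phase came out 5.1 kcal/mol too low.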